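`CC(C)(C)/[CH:5]=[CH:9]\[CH2:4][SiH3:6]>>CC(C)(C)[C@@H:5]([CH:9]=[CH2:4])[SiH3:6]`

`c1ccc(/[CH:5]=[CH:9]\[CH2:4][SiH3:6])cc1>>c1ccc([C@H:5]([SiH3:6])[CH:9]=[CH2:4])cc1`

The two reactions drawn here belong to one class: read from left to right, each is a 1,3-silyl shift of an allylsilane.

The single change between the two structures is the group on C5: a tert-butyl group in the tert-butyl member, a phenyl group in the phenyl member. The tert-butyl group is a carbon atom bearing three methyl groups; the phenyl group is a ring of six carbon atoms. Apart from this group, the two reactants are drawn alike. In each, the silicon atom Si6 carries three hydrogens and is bonded to the methylene carbon C4. C4 is joined to C9, and C9 is joined to C5 by a double bond drawn cis, with C5 and C9 each carrying one hydrogen. In both members, Si6-C5 forms and Si6-C4 breaks. C4-C9 rises to a double bond, and C9-C5 drops to a single bond. The changed group stands directly on C5, an atom that gains a bond in the reaction. Each product has a terminal vinyl group made up of C9 and C4. Its C5 is a stereocentre bearing four different substituents: hydrogen, the silyl group, that vinyl group, and the tert-butyl or phenyl group.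

The barriers are told in electronic energy, in the gas phase; the energies at both levels rest on the geometries optimised at B3LYP-D3(BJ)/def2-SVP; gaps of 1.0 kcal/mol or less are left uncalled; either member's barrier starts from the reactant at its lowest located minimum.

The tert-butyl member's barrier stands at 48.9 kcal/mol and the phenyl member's at 46.7 kcal/mol at M06-2X/def2-TZVP: the phenyl member has the lower one, by 2.2 kcal/mol.

At ωB97M-V/def2-TZVP one finds a barrier of 50.3 kcal/mol for the tert-butyl member and of 48.5 kcal/mol for the phenyl member: the phenyl member has the lower one, by 1.8 kcal/mol.

From M06-2X/def2-TZVP to ωB97M-V/def2-TZVP the tert-butyl member's barrier moves by +1.4 kcal/mol and the phenyl member's by +1.8 kcal/mol: the gap (the phenyl member's barrier less the tert-butyl member's) goes from -2.2 kcal/mol to -1.8 kcal/mol and so moves by 0.4 kcal/mol.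

For the 245 pairs counted in this class, which 186 reactions make up, the median size of a barrier's move is 1.4 kcal/mol, that of a gap's move 0.2 kcal/mol; 0.6 kcal/mol or less holds for eight of ten gaps; where the gap is called at M06-2X/def2-TZVP, in 153 pairs, the order holds at ωB97M-V/def2-TZVP in 140, turns in none and is too close to call in 13; the count holds this pair too.

If a further pair of this class is in question, the gap at ωB97M-V/def2-TZVP is estimated as the gap at M06-2X/def2-TZVP, plus or minus 0.6 kcal/mol in eight cases of ten; a single barrier is another matter: its median move, 1.4 kcal/mol, is at least twice the gap's, 0.2 kcal/mol; these numbers are on the change of level alone, not on how true either level is.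

For this pair the gap's move is 0.4 kcal/mol: within the 0.6 kcal/mol of eight in ten; and the order stands: the lower barrier is the phenyl member's at M06-2X/def2-TZVP and at ωB97M-V/def2-TZVP.

How often such an estimate holds was counted on some computed cases of the class; for further cases it may hold less often.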